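A hydrogen walking along a conjugated chain: that, the forecaster thought, is what these structures show. I start where it started, with `C[C:6](=[C:9](\N)[OH:8])/[CH:7]=[CH:2]/C` going to `C/[C:6]([C:9](N)=[O:8])=[CH:7]/[CH2:2]C`.

I read the drawing. H8 sits on O8. O8 is bonded to C9, which also bears the amino group. C9 is double-bonded to C6, and C6 carries a methyl group. Then comes C7, then C2 with its own methyl group. H8 ends up on C2. So O8-H8 breaks and C2-H8 forms. C9-O8 rises to a double bond. C9-C6 drops to a single bond. C6-C7 rises to a double bond. C2-C7 drops to a single bond. I count the atoms involved: O8, C9, C6, C7, C2, H8. Six atoms, so the transition state is a ring of six.

Now the forecaster's reasoning. It reasoned that turning the enol into an amide should release a good deal of energy. The forecaster argued that such a step should have a transition state close to the reactant. It therefore expected the bond from oxygen to hydrogen to be only partly stretched, and it expected the new bond from carbon to hydrogen to be still long. On the barrier, the forecaster thought that a cyclic hydrogen transfer would remain demanding, since the hydrogen would have to be shared between two distant atoms and since C2 would have to pyramidalize. The forecaster assumed that the amino group would push electron density into the chain, and that this should bring the barrier below that of a pure hydrocarbon shift. The methyl groups were thought to be spectators.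

Now I go to the calculation. Geometry comes before energy. H8 begins with an O8-H8 distance of 0.97 Å at the reactant end of the path. At the saddle point the calculation gives C2-H8 at 1.45 Å and O8-H8 at 1.20 Å at the transition state. The journey of H8 finishes with a C2-H8 distance of 1.10 Å at the product end of the path. The saddle point has a single imaginary frequency of 1606i cm-1. In that mode, O8-H8 makes up 53% of the stretching of the two forming and breaking bonds in the imaginary mode, and C2-H8 makes up 47% of the stretching of the two forming and breaking bonds in the imaginary mode.

How far have the bonds changed? A convention is needed here: bond orders are Wiberg bond orders in the IAO basis and charges are IAO charges, at B3LYP-D3(BJ)/def2-SVP. The calculation gives a bond order of 0.45 for O8-H8 at the transition state and a bond order of 0.38 for C2-H8. As a measure of progress, the two forming and breaking bonds have made 42% of their change in bond order on average. On the sequence, O8-H8 and C2-H8 are about equally far along at the transition state, and the path runs in one stage. The chain answers too. Around the ring the calculation gives a bond order of 1.33 for C9-O8 at the transition state, a bond order of 1.24 for C9-C6 and a bond order of 1.44 for C6-C7. The remaining ring bond shows a bond order of 1.36 for C2-C7.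

What does H8 carry? The calculation gives H8 with a charge of 0.36 e at the reactant end of the path and C2 with a charge of -0.20 e. At the saddle point it gives H8 with a charge of 0.27 e at the transition state and C2 with a charge of -0.32 e.

Now I need energies, and their convention: the level is ωB97M-V/def2-TZVP//B3LYP-D3(BJ)/def2-SVP in the gas phase and the energies are given in electronic energy, unless something else is named; a barrier is counted from the minimum at the reactant end of the path. For the whole step the calculation gives a reaction energy of -20.6 kcal/mol in electronic energy between the minima at the two ends of the path at ωB97M-V/def2-TZVP//B3LYP-D3(BJ)/def2-SVP in the gas phase. For the climb it gives a barrier of 15.7 kcal/mol in electronic energy above the minimum at the reactant end of the path at ωB97M-V/def2-TZVP//B3LYP-D3(BJ)/def2-SVP in the gas phase.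

I go through the items one at a time. On the new bond to carbon: the blind forecast of 1.45 Å for C2-H8 at the transition state came out exactly right, which counts as a hit. On the bond to oxygen: the forecast of 1.25 Å for O8-H8 came out 0.05 Å too long, which counts as a hit. On the position of the saddle point: the blind forecast that the transition state would be early does not hold: the transition state is central. On the barrier: the blind forecast of 28.0 kcal/mol for the barrier in electronic energy above the minimum at the reactant end of the path at ωB97M-V/def2-TZVP//B3LYP-D3(BJ)/def2-SVP in the gas phase came out 12.3 kcal/mol too high.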